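`CCC(=O)[C:5]#[N+:6][S-:4].CS(=O)(=O)[C:9]#[N:7]`

Two bonds have to be made in this step, C5-N7 and S4-C9, and the drawing marks none for breaking: `CCC(=O)[C:5]#[N+:6][S-:4].CS(=O)(=O)[C:9]#[N:7]>>CCC(=O)[c:5]1[n:6][s:4][c:9](S(C)(=O)=O)[n:7]1`. The step drawn here, read from left to right, is a 1,3-dipolar cycloaddition of a nitrile sulfide to a cyano group.

In `CCC(=O)[C:5]#[N+:6][S-:4]`, C5 is triple-bonded to N6, N6 bears the formal positive charge, and S4, bonded to N6, bears the formal negative charge. C5 also carries a carbonyl group with an ethyl group on it. In `CS(=O)(=O)[C:9]#[N:7]`, C9 is triple-bonded to N7, and C9 carries the methylsulfonyl group through its sulfur atom. The two terminal atoms of the nitrile sulfide, C5 and S4, are the ones that meet the two ends of the cyano group: C5 is joined to N7, and S4 is joined to C9.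

The product `CCC(=O)[c:5]1[n:6][s:4][c:9](S(C)(=O)=O)[n:7]1` holds a five-membered ring. Going round it, the ring atoms run C5, N6, S4, C9, N7 and back to C5. The sulfur atom S4 has only N6 as a neighbour on the left and has N6 and C9 on the right. N7 has only C9 as a neighbour on the left and has C9 and C5 on the right. C5-N6 and N7-C9 are drawn as triple bonds on the left and stand as ring bonds on the right.

The energy of this change and the position of its saddle point cannot be read off the drawing; they come from the calculation. Here the level is B3LYP-D3(BJ)/def2-SVP in the gas phase, energies are told in electronic energy and a barrier is measured from the complex of the two partners, save where something else is named. Throughout, the bond orders are of Wiberg's kind, in the IAO basis and the charges are IAO charges.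

Look at the atoms C5, N7, S4 and C9: once 1% of the stretch of the path in which the bonds change lies behind, the electronic energy at B3LYP-D3(BJ)/def2-SVP in the gas phase has come to 2.0 kcal/mol above the complex of the two partners; C5-N7 measures 2.72 Å (bond order 0.05), S4-C9 measures 2.72 Å (0.14).

Where on the path does the transition state lie? 36% of the stretch of the path in which the bonds change lies before the transition state. How high does it stand? The calculation gives a 4.0 kcal/mol barrier in electronic energy above the complex of the two partners at B3LYP-D3(BJ)/def2-SVP in the gas phase. Beside it stands a 5.7 kcal/mol barrier in electronic energy above the complex of the two partners at ωB97M-V/def2-TZVP//B3LYP-D3(BJ)/def2-SVP in the gas phase. How far have the two forming bonds changed in bond order at that saddle point? The two forming bonds have made 19% of their change in bond order at the transition state, on average: by that measure (under 40% early, over 60% late) it is early; where it lies on the way, in per cent of the stretch, is another measure. Along the path the bonds change in one stage.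

For the bonds that close the ring, C5-N7 and S4-C9, once 99% of the stretch of the path in which the bonds change lies behind, the electronic energy at B3LYP-D3(BJ)/def2-SVP in the gas phase has come to 41.6 kcal/mol below the complex of the two partners; C5-N7 measures 1.43 Å (bond order 1.18), S4-C9 measures 1.81 Å (1.11).

The point at 99% of that stretch is not the path's end: its energy stands 9.8 kcal/mol above the minimum at the product end of the path. The step as a whole has a reaction energy of -51.4 kcal/mol in electronic energy between the minima at the two ends of the path at B3LYP-D3(BJ)/def2-SVP in the gas phase. For steps of this kind the more reliable ωB97M-V/def2-TZVP puts the reaction energy about 8 kcal/mol lower than B3LYP-D3(BJ)/def2-SVP does, which would make it about -59 kcal/mol for this step.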